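`Clc1ccccc1[N:9]=[N+:6]=[N-:2].CS(=O)(=O)[C:3]#[N:8]`

Bonds to make: N9-C3 and N2-N8, in `Clc1ccccc1[N:9]=[N+:6]=[N-:2].CS(=O)(=O)[C:3]#[N:8]>>CS(=O)(=O)[c:3]1[n:9](-c2ccccc2Cl)[n:6][n:2][n:8]1`. Nothing on the drawing breaks outright, and N6-N2 and C3-N8 both stay on as ring bonds in the product. That product, `CS(=O)(=O)c1nnnn1-c1ccccc1Cl`, carries a five-membered ring of one carbon and four nitrogens, with the chlorophenyl ring on one nitrogen and the methylsulfonyl group on the carbon.

As drawn, from left to right, this step is a 1,3-dipolar cycloaddition of an organic azide to a nitrile.

Questions for later me: how high is the climb to the saddle point, and what does "the barrier" mean when one saddle point can be quoted as several numbers? Which kind of energy, and which level?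

Energies are given in electronic energy at ωB97M-V/def2-TZVP//B3LYP-D3(BJ)/def2-SVP in the gas phase, unless something else is named, and a barrier is counted from the separated molecules. Starting point for everything below: the calculation finds a barrier in electronic energy above the separated molecules at ωB97M-V/def2-TZVP//B3LYP-D3(BJ)/def2-SVP in the gas phase that comes to 13.6 kcal/mol.

Now walk through the kinds of energy. With zero-point energy included, the saddle point stands at a barrier in electronic energy with zero-point energy above the separated molecules at ωB97M-V/def2-TZVP//B3LYP-D3(BJ)/def2-SVP in the gas phase that comes to 14.4 kcal/mol. Enthalpy is the next stop, with a barrier in enthalpy above the separated molecules at ωB97M-V/def2-TZVP//B3LYP-D3(BJ)/def2-SVP in the gas phase that comes to 14.0 kcal/mol.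

The free energy of activation is the gap in free energy between the saddle point and the starting molecules, the quantity that enters a rate through transition state theory.

Plain harmonic form to begin with: the computed value is a barrier in free energy (harmonic, 1 atm) above the separated molecules at ωB97M-V/def2-TZVP//B3LYP-D3(BJ)/def2-SVP in the gas phase that comes to 27.8 kcal/mol. On the shift side, going from electronic energy to free energy (harmonic, 1 atm) at B3LYP-D3(BJ)/def2-SVP in the gas phase raises the barrier, counted from the separated molecules, by 14.2 kcal/mol. Changing the treatment of the low modes brings a barrier in free energy (low modes after Grimme, 1 atm) above the separated molecules at ωB97M-V/def2-TZVP//B3LYP-D3(BJ)/def2-SVP in the gas phase that comes to 28.7 kcal/mol. The standard state is the last thing to turn, and switching it brings a barrier in free energy (harmonic, 1 M) above the separated molecules at ωB97M-V/def2-TZVP//B3LYP-D3(BJ)/def2-SVP in the gas phase that comes to 25.9 kcal/mol. With both choices made, the step has a barrier in free energy (low modes after Grimme, 1 M) above the separated molecules at ωB97M-V/def2-TZVP//B3LYP-D3(BJ)/def2-SVP in the gas phase that comes to 26.9 kcal/mol. The shift for that last kind is worth keeping too: going from electronic energy to free energy (low modes after Grimme, 1 M) at B3LYP-D3(BJ)/def2-SVP in the gas phase raises the barrier, counted from the separated molecules, by 13.3 kcal/mol.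

Next, leave the structures alone and swap the method used for the energies. With the saddle point and the minima on both sides kept as optimised at B3LYP-D3(BJ)/def2-SVP, the barrier in electronic energy above the separated molecules in the gas phase comes to 7.1 kcal/mol at B3LYP-D3(BJ)/def2-SVP, 7.2 kcal/mol at B3LYP-D3(BJ)/6-31G(d), 11.4 kcal/mol at ωB97X-D/def2-SVP, 17.3 kcal/mol at ωB97X-D/def2-TZVP and 13.6 kcal/mol at ωB97M-V/def2-TZVP. Going through them one at a time, set against B3LYP-D3(BJ)/def2-SVP, B3LYP-D3(BJ)/6-31G(d)//B3LYP-D3(BJ)/def2-SVP moves the barrier, counted from the separated molecules, by 0.1 kcal/mol, which counts as about the same, both in electronic energy in the gas phase. For the next one, set against B3LYP-D3(BJ)/def2-SVP, ωB97X-D/def2-SVP//B3LYP-D3(BJ)/def2-SVP raises the barrier, counted from the separated molecules, by 4.3 kcal/mol, both in electronic energy in the gas phase. And for the third, set against B3LYP-D3(BJ)/def2-SVP, ωB97X-D/def2-TZVP//B3LYP-D3(BJ)/def2-SVP raises the barrier, counted from the separated molecules, by 10.2 kcal/mol, both in electronic energy in the gas phase.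

Where does the step lead?

The step ends with a reaction energy in electronic energy between the minima at the two ends of the path at B3LYP-D3(BJ)/def2-SVP in the gas phase that comes to -29.6 kcal/mol. It also shows a reaction energy in electronic energy between the minima at the two ends of the path at ωB97M-V/def2-TZVP//B3LYP-D3(BJ)/def2-SVP in the gas phase that comes to -33.8 kcal/mol.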